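Which bonds have to be made in `O=C1CC[N+:7](=[CH2:8])[N-:9]1.CC/[CH:3]=[N:6]/C>>CC[C@@H:3]1[CH2:8][N:7]2CCC(=O)[N:9]2[N:6]1C`? C8-C3 forms between the two carbon ends, and N9-N6 forms between the two nitrogen ends. C8-N7 drops to a single bond, C3-N6 drops to a single bond, and no bond breaks. The product holds two five-membered rings that share one bond. The saddle point treated here has the exo shape.

The step drawn here, read from left to right, is a 1,3-dipolar cycloaddition of an azomethine imine to an imine. This way round is one of two ways in which these two partners could add; calculation alone does not settle which way such partners take in an experiment.

How high is this saddle point in bare electronic energy? The level is ωB97M-V/def2-TZVP//B3LYP-D3(BJ)/def2-SVP in the gas phase, the energies are given in electronic energy and a barrier is counted from the separated molecules, unless something else is named. The calculation finds a 24.5 kcal/mol barrier in electronic energy above the separated molecules at ωB97M-V/def2-TZVP//B3LYP-D3(BJ)/def2-SVP in the gas phase.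

What does the figure become as the kind of energy changes? Zero-point energy is the next kind in the sequence, and the step then carries a 26.1 kcal/mol barrier in electronic energy with zero-point energy above the separated molecules at ωB97M-V/def2-TZVP//B3LYP-D3(BJ)/def2-SVP in the gas phase. At B3LYP-D3(BJ)/def2-SVP in the gas phase, electronic energy with zero-point energy in place of electronic energy raises the barrier, counted from the separated molecules, by 1.6 kcal/mol. Enthalpy comes next, with a 25.3 kcal/mol barrier in enthalpy above the separated molecules at ωB97M-V/def2-TZVP//B3LYP-D3(BJ)/def2-SVP in the gas phase. At B3LYP-D3(BJ)/def2-SVP in the gas phase, enthalpy in place of electronic energy moves the barrier, counted from the separated molecules, by 0.8 kcal/mol: the two values count as about the same.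

And the free energy? The free energy of activation is the free energy of the saddle point minus that of the starting molecules in their standard state, the quantity that transition-state theory places in the rate constant. The harmonic treatment of the vibrations yields a 39.6 kcal/mol barrier in free energy (harmonic, 1 atm) above the separated molecules at ωB97M-V/def2-TZVP//B3LYP-D3(BJ)/def2-SVP in the gas phase. Handling the low modes after Grimme gives a 39.9 kcal/mol barrier in free energy (low modes after Grimme, 1 atm) above the separated molecules at ωB97M-V/def2-TZVP//B3LYP-D3(BJ)/def2-SVP in the gas phase. The standard state is the remaining choice, and the harmonic treatment then shows a 37.8 kcal/mol barrier in free energy (harmonic, 1 M) above the separated molecules at ωB97M-V/def2-TZVP//B3LYP-D3(BJ)/def2-SVP in the gas phase. Under that same standard state, the Grimme treatment shows a 38.0 kcal/mol barrier in free energy (low modes after Grimme, 1 M) above the separated molecules at ωB97M-V/def2-TZVP//B3LYP-D3(BJ)/def2-SVP in the gas phase. At B3LYP-D3(BJ)/def2-SVP in the gas phase, free energy (low modes after Grimme, 1 M) in place of electronic energy raises the barrier, counted from the separated molecules, by 13.5 kcal/mol.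

What happens when the structures stay and the level changes? Keeping the structures of the saddle point and of the minima on both sides as B3LYP-D3(BJ)/def2-SVP gave them, the barrier in electronic energy above the separated molecules in the gas phase is 18.4 kcal/mol at B3LYP-D3(BJ)/def2-SVP, 23.3 kcal/mol at M06-2X/6-311+G(d,p), 25.9 kcal/mol at M06-2X/def2-TZVP, 20.5 kcal/mol at PBE0-D3(BJ)/def2-TZVP and 24.5 kcal/mol at ωB97M-V/def2-TZVP. Each of these levels can be held against the one that produced the geometries. With B3LYP-D3(BJ)/def2-SVP as the reference, M06-2X/6-311+G(d,p)//B3LYP-D3(BJ)/def2-SVP gives a barrier, counted from the separated molecules, that is 4.9 kcal/mol higher, in electronic energy in the gas phase. Then, with B3LYP-D3(BJ)/def2-SVP as the reference, M06-2X/def2-TZVP//B3LYP-D3(BJ)/def2-SVP gives a barrier, counted from the separated molecules, that is 7.5 kcal/mol higher, in electronic energy in the gas phase, and with B3LYP-D3(BJ)/def2-SVP as the reference, PBE0-D3(BJ)/def2-TZVP//B3LYP-D3(BJ)/def2-SVP gives a barrier, counted from the separated molecules, that is 2.1 kcal/mol higher, in electronic energy in the gas phase.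

What does a surrounding medium do to the barrier? Two solvents are on hand, each in two continuum models. Going from the gas phase to a conductor-like polarizable continuum model of acetonitrile at B3LYP-D3(BJ)/def2-SVP, in electronic energy, raises the barrier, counted from the separated molecules, by 2.2 kcal/mol, and going from the gas phase to the SMD (solvation model based on density) continuum model of acetonitrile at B3LYP-D3(BJ)/def2-SVP, in electronic energy, raises the barrier, counted from the separated molecules, by 1.2 kcal/mol. Going from the gas phase to a conductor-like polarizable continuum model of toluene at B3LYP-D3(BJ)/def2-SVP, in electronic energy, raises the barrier, counted from the separated molecules, by 1.2 kcal/mol, and going from the gas phase to the SMD (solvation model based on density) continuum model of toluene at B3LYP-D3(BJ)/def2-SVP, in electronic energy, raises the barrier, counted from the separated molecules, by 1.3 kcal/mol.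

Where does the step lead? The path ends with a reaction energy of -1.7 kcal/mol in electronic energy between the minima at the two ends of the path at B3LYP-D3(BJ)/def2-SVP in the gas phase. The same path shows a reaction energy of -5.2 kcal/mol in electronic energy between the minima at the two ends of the path at ωB97M-V/def2-TZVP//B3LYP-D3(BJ)/def2-SVP in the gas phase.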